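`c1c2c(ccc1)cc(cn2)NC([C@H](N[C:5]([C@@H:3]1[CH2:1][NH:10][CH2:9][CH2:2][N:6]1[C:4]([CH2:7]N)=O)=O)CCc1ccccc1)=O`

Look at the ring C2-C9-N10-C1-C3-N6, the part that moves in this molecule: `c1c2c(ccc1)cc(cn2)NC([C@H](N[C:5]([C@@H:3]1[CH2:1][NH:10][CH2:9][CH2:2][N:6]1[C:4]([CH2:7]N)=O)=O)CCc1ccccc1)=O`

The motion is a piperazine ring moving out of its chair. What supplies the numbers here? OrbMol v2 (a neural network potential) gave the energies and coordinates. What sits on the ring? N6 carries the aminoacetyl group through C4, and C3 carries the carbonyl carbon C5, which leads on to the side chain with its phenyl and quinoline rings. Where do the ring's substituents stand at the start? In the chair, H10 on N10 is axial and C5 on C3 is axial. And what does the path join? The ring starts as a chair and finishes as a boat-like form. Is the start the better chair? Whether this chair is the lower of the two was not computed.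

The forecaster, who saw only the drawing and the motion, began at N6, whose acyl group kept it almost flat, and judged the ring softer on that side than an ordinary saturated ring. The carbonyl carbon C5 on C3 was taken to sit best axial, clear of the flat aminoacetyl unit bearing C4 and C7, and the start was therefore thought well relaxed, with little strain to release. The path, the forecaster reasoned, had to cross a half-chair-like region with eclipsing along C1-C3 and C2-C9, and probably along C9-N10 and N10-C1. Eclipsing about bonds to nitrogen seemed cheaper than about carbon-carbon bonds, and the flattened N6 helped further, which put the barrier a little below that of a simple saturated ring. The twist-boat was thought to keep C5 pseudo-axial, preserving the relief around the amide while still paying for torsional strain. In the gas phase, the forecaster added, the amide hydrogen beside C5 might reach the lone pair on N10 more easily in the boat, with C3 and N10 mistakenly pictured as drawn together across the ring (both are bonded to C1, and it is N6 that lies opposite N10), and the long side chain might fold to keep contacts. These gains were taken to offset part of the cost.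

What did the calculation find? Barriers start from the first minimum, in gas-phase electronic energy, unless noted. The path takes a climb of 5.6 kcal/mol in electronic energy to the saddle point. The path was followed from a single starting conformer. You then read 6.1 kcal/mol as the free energy of activation at 298 K (low modes after Grimme). And the forecast? On the barrier in electronic energy the forecaster said 9.0 kcal/mol, which is 3.4 kcal/mol too high.

Where does the path end? The end lies 2.3 kcal/mol above the start in electronic energy. In free energy at 298 K the end lies at 2.2 kcal/mol against the start. The guess of 4.0 kcal/mol for end minus start in electronic energy came out 1.7 kcal/mol too high. The profile also holds a barrier of 3.3 kcal/mol in electronic energy for the way back. What did the source of these energies learn from? The potential was built to copy ωB97M-V with def2-TZVPD.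

How does N10 respond along the way? The total of the bond angles around N10 moves from about 330° through 333° in the transition structure to about 335°. And the amide at N6? At the transition state the departure from flat about C4-N6 comes to about 5°. Other ways out of this chair, and the other chair, were not computed.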